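`C[CH2:4][OH:6].COC(=O)C[C@H](C)[CH:2]=[O:9]>>C[CH:4]=[O:6].COC(=O)C[C@H](C)[CH2:2][OH:9]`

`C[CH2:4][OH:6].C[C@H](C(F)F)[CH:2]=[O:9]>>C[CH:4]=[O:6].C[C@H](C(F)F)[CH2:2][OH:9]`

The two reactions drawn here belong to one class: read from left to right, each is an uncatalysed transfer of two hydrogens from an alcohol to a carbonyl group.

The single change between the two structures lies in one substituent of the aldehyde: the (methoxycarbonyl)methyl member carries a (methoxycarbonyl)methyl group where the difluoromethyl member carries a difluoromethyl group. In each member this group stands on the unlabelled stereogenic carbon bonded to the carbonyl carbon C2, a carbon that also bears a methyl group and a hydrogen. No bond to this carbon is made or broken in the drawing. The changed group thus sits next to a reacting atom and on no reacting atom itself. The (methoxycarbonyl)methyl group is a methylene carbon linked to a methyl ester; the difluoromethyl group is one carbon bearing two fluorines and a hydrogen. The partner in each reaction is ethanol, whose C4 bears H4 and whose O6 bears H6. H4-C4 and O6-H6 break, while H4-C2 and H6-O9 form. C2-O9 drops to a single bond, and C4-O6 rises to a double bond. Ethanol becomes acetaldehyde. The aldehyde of each member becomes a primary alcohol, with the changed group and the stereogenic carbon intact.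

Gaps of 1.0 kcal/mol or less are left uncalled; for either member a barrier is the height above the separated molecules; no structure is optimised anew for the other kind of energy: geometries and harmonic frequencies are those of B3LYP-D3(BJ)/def2-SVP; the barriers are given at B3LYP-D3(BJ)/def2-SVP, in the gas phase, all of them; for the free energies every molecule counts as an ideal gas at 1 atm and 298.15 K; from two separated molecules a barrier in free energy also counts the free motion that is lost when the two move as one at the saddle point, which the electronic energy leaves out. In electronic energy the calculation gives 19.9 kcal/mol for the (methoxycarbonyl)methyl member and 18.0 kcal/mol for the difluoromethyl member; the difluoromethyl member's is the lower by 1.9 kcal/mol. The (methoxycarbonyl)methyl member's barrier stands at 29.9 kcal/mol and the difluoromethyl member's at 27.4 kcal/mol in free energy: the two lie 2.5 kcal/mol apart, and the difluoromethyl member has the lower barrier. From electronic energy to free energy the (methoxycarbonyl)methyl member's barrier moves by +10.0 kcal/mol and the difluoromethyl member's by +9.4 kcal/mol; the gap between the two, counted as the difluoromethyl member's barrier less the (methoxycarbonyl)methyl member's, changes from -1.9 kcal/mol to -2.5 kcal/mol, by 0.6 kcal/mol. Taking the counted pairs of the class together, 251 pairs of 227 reactions, the same change of the kind of energy moves a barrier by 9.8 kcal/mol in the median and a pair's gap by 0.5 kcal/mol, sizes without sign; eight of ten gaps move by 0.9 kcal/mol or less; where the gap is called in electronic energy, in 135 pairs, the order holds in free energy in 109, turns in none and is too close to call in 26; the count takes in this pair too. With a further pair of the class in view, the gap in free energy is estimated as the gap in electronic energy, plus or minus 0.9 kcal/mol in eight cases of ten; a single barrier is another matter: its median move, 9.8 kcal/mol, is at least twice the gap's, 0.5 kcal/mol; the 0.9 kcal/mol comes from the spread of the gaps' moves and says nothing of the error of the harmonic treatment. This pair's gap moves by 0.6 kcal/mol, within the allowance of 0.9 kcal/mol; the order of the two holds, with the difluoromethyl member the lower in electronic energy as in free energy.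

How often such an estimate holds was counted on some computed cases of the class; for further cases it may hold less often.

The electronic barriers are better taken from ωB97M-V/def2-TZVP, which on the same geometries gives 29.0 kcal/mol for the (methoxycarbonyl)methyl member and 26.4 kcal/mol for the difluoromethyl member.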